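`F/[CH:9]=[CH:7]/[CH:8]=[CH2:1].FC[CH:4]=[O:2]`

Start with what sits on the reacting atoms: C9 carries a fluorine, C1 is a bare methylene end, and the aldehyde carbon C4 has a fluoromethyl group next to it, in `F/[CH:9]=[CH:7]/[CH:8]=[CH2:1].FC[CH:4]=[O:2]>>FC[C@H:4]1[CH2:1][CH:8]=[CH:7][C@H:9](F)[O:2]1`. Reading the drawing from left to right, C1-C4 forms and C9-O2 forms. C4-O2 drops to a single bond, as do C1-C8 and C7-C9, while C8-C7 rises to a double bond. A ring of six atoms closes, with O2 in it and the fluorine and the fluoromethyl group on the two ring carbons that flank O2.

The step drawn here, read from left to right, is a hetero-Diels-Alder reaction of a diene with a heterodienophile.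

Before any calculation, what could a chemist say from the structures alone? The forecaster reasoned that a carbonyl group was a poorer partner than an alkene for a plain hydrocarbon diene, because its carbon-oxygen pi bond was strong and polar. The fluoromethyl group was expected to draw electrons from the carbonyl and help a little. The forecaster concluded that the barrier would sit above that of an activated alkene partner. For the overall energy, the forecaster reasoned that two pi bonds would be traded for two new single bonds and a ring. The forecaster thought the product should gain from having fluorine and ring oxygen on the same carbon, and it judged that the lost conjugation of fluorine with the diene would take part of that back.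

Now for the numbers. Unless something else is named, barriers are counted from the separated molecules and given in electronic energy, in the gas phase, at ωB97M-V/def2-TZVP//B3LYP-D3(BJ)/def2-SVP.

The exo transition state, with its ring of six reacting atoms, comes with a 20.6 kcal/mol barrier above the separated molecules, in electronic energy at ωB97M-V/def2-TZVP//B3LYP-D3(BJ)/def2-SVP in the gas phase. As for the height of this climb, the blind forecast of 27.0 kcal/mol for the barrier in electronic energy above the separated molecules at ωB97M-V/def2-TZVP//B3LYP-D3(BJ)/def2-SVP in the gas phase turned out 6.4 kcal/mol too high.

That figure is only one way of quoting the same saddle point. First comes zero-point energy, with a 23.2 kcal/mol barrier above the separated molecules, in electronic energy with zero-point energy at ωB97M-V/def2-TZVP//B3LYP-D3(BJ)/def2-SVP in the gas phase. Enthalpy is next, with a 21.9 kcal/mol barrier above the separated molecules, in enthalpy at ωB97M-V/def2-TZVP//B3LYP-D3(BJ)/def2-SVP in the gas phase.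

The free energy of activation is the gap in free energy between the saddle point and the starting molecules, the quantity that goes into a rate.

Here the calculation shows a 36.3 kcal/mol barrier above the separated molecules, in free energy (harmonic, 1 atm) at ωB97M-V/def2-TZVP//B3LYP-D3(BJ)/def2-SVP in the gas phase. At B3LYP-D3(BJ)/def2-SVP in the gas phase, free energy (harmonic, 1 atm) in place of electronic energy raises the barrier, counted from the separated molecules, by 15.7 kcal/mol. Another treatment of the low modes brings a 36.6 kcal/mol barrier above the separated molecules, in free energy (low modes after Grimme, 1 atm) at ωB97M-V/def2-TZVP//B3LYP-D3(BJ)/def2-SVP in the gas phase. A change of standard state brings a 34.4 kcal/mol barrier above the separated molecules, in free energy (harmonic, 1 M) at ωB97M-V/def2-TZVP//B3LYP-D3(BJ)/def2-SVP in the gas phase, and with both changes the value is a 34.7 kcal/mol barrier above the separated molecules, in free energy (low modes after Grimme, 1 M) at ωB97M-V/def2-TZVP//B3LYP-D3(BJ)/def2-SVP in the gas phase.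

The method can be changed as well, with the geometries left alone. Level after level on the same structures (the saddle point and the minima on both sides, from B3LYP-D3(BJ)/def2-SVP), the barrier in electronic energy above the separated molecules in the gas phase reads 14.9 kcal/mol at B3LYP-D3(BJ)/def2-SVP, 13.1 kcal/mol at PBE0-D3(BJ)/def2-SVP, 18.5 kcal/mol at ωB97X-D/def2-SVP, 22.1 kcal/mol at ωB97X-D/def2-TZVP and 20.6 kcal/mol at ωB97M-V/def2-TZVP. Taken one at a time, going from B3LYP-D3(BJ)/def2-SVP to PBE0-D3(BJ)/def2-SVP//B3LYP-D3(BJ)/def2-SVP, in electronic energy in the gas phase, lowers the barrier, counted from the separated molecules, by 1.8 kcal/mol. Next, going from B3LYP-D3(BJ)/def2-SVP to ωB97X-D/def2-SVP//B3LYP-D3(BJ)/def2-SVP, in electronic energy in the gas phase, raises the barrier, counted from the separated molecules, by 3.6 kcal/mol. Then, going from B3LYP-D3(BJ)/def2-SVP to ωB97X-D/def2-TZVP//B3LYP-D3(BJ)/def2-SVP, in electronic energy in the gas phase, raises the barrier, counted from the separated molecules, by 7.2 kcal/mol.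

That leaves the far side of the saddle point. The path ends with a reaction energy that comes to -37.2 kcal/mol between the minima at the two ends of the path, in electronic energy at ωB97M-V/def2-TZVP//B3LYP-D3(BJ)/def2-SVP in the gas phase. The geometry's own method has a reaction energy that comes to -34.8 kcal/mol between the minima at the two ends of the path, in electronic energy at B3LYP-D3(BJ)/def2-SVP in the gas phase. The two sides stand at a reaction energy that comes to -39.0 kcal/mol between the separate, relaxed molecules of the two sides, in electronic energy at ωB97M-V/def2-TZVP//B3LYP-D3(BJ)/def2-SVP in the gas phase. The blind forecast of -20.0 kcal/mol for the reaction energy in electronic energy between the separate, relaxed molecules of the two sides at ωB97M-V/def2-TZVP//B3LYP-D3(BJ)/def2-SVP in the gas phase turned out 19.0 kcal/mol too high.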